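`[H]/[N:8]=[CH:7]\C=C.C[C:1](C)([NH2:2])[CH3:4]`

Which of the bonds C4-C7, H2-N8, C1-C4 and N2-H2 have to be made, and which broken, in `[H]/[N:8]=[CH:7]\C=C.C[C:1](C)([NH2:2])[CH3:4]>>C[C:1](C)=[NH:2].C=C[CH:7]([NH2:8])[CH3:4]`? A class means here the same pattern of bonds that form, break or change their order, between the same elements; its members are steps of two public data sets, computed anew. Here C4-C7 and H2-N8 form, while C1-C4 and N2-H2 break. Two further bonds change their order as drawn: C1-N2 rises to a double bond, and C7-N8 drops to a single bond.

What are the two starting molecules? One is a small imine, the molecule with the labels C7 and N8: a carbon-nitrogen double bond with a vinyl group on the carbon. The other is tert-butylamine, with the labels C1, N2 and C4. Both are neutral, and neither carries a formal charge on any atom.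

What sits at the reacting atoms? C1 carries three methyl groups and the amino nitrogen N2. One of those methyl groups is C4, with its three hydrogens. N2 bears two hydrogens, and one of them is H2. In the imine, C7 bears one hydrogen and the vinyl group beside its double bond to N8, and N8 bears one hydrogen.

Which groups change partners? The methyl group C4 passes from C1 to C7, and H2 passes from N2 to N8, in the same step. The two remaining methyl groups stay on C1, and the vinyl group stays on C7, its carbon-carbon double bond drawn alike on both sides.

What ring do the reacting atoms make? At the saddle point they form a ring of six atoms, running C1, C4, C7, N8, H2, N2 and back to C1.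

What is new in the products? Acetone imine holds the new double bond C1-N2, with two methyl groups on C1 and one hydrogen on N2. The second product has a methyl group, an amino group, a vinyl group and one hydrogen on C7, and N8 now bears two hydrogens.

Both barriers are electronic energies in the gas phase, counted from the separated molecules, on geometries from B3LYP-D3(BJ)/def2-SVP. 75.7 kcal/mol at M06-2X/def2-TZVP, 77.1 kcal/mol at ωB97M-V/def2-TZVP: this step's barrier moves by +1.4 kcal/mol between the two. For that change the class's median is +1.9 kcal/mol over 88 steps computed alike; eight of ten lie between +0.4 kcal/mol and +2.6 kcal/mol; this step lies inside that span. The barrier at M06-2X/def2-TZVP with the class's median added came within 1.5 kcal/mol of the barrier at ωB97M-V/def2-TZVP in eight of ten or more of these steps: allow for as much on a next step of the class. This step's own sum, 77.6 kcal/mol, misses its barrier at ωB97M-V/def2-TZVP by 0.5 kcal/mol: within the allowance; without the median added the miss is 1.4 kcal/mol; this step is itself among the 88 steps counted.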